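How stretched is the breaking ring bond when this molecule reaches its saddle point? The step, with labels on the reacting atoms, is `C[C@@H:2]1[C:8](=O)[CH:6]=[C:1]1c1ccoc1>>C/[CH:2]=[C:1](\c1ccoc1)[CH:6]=[C:8]=O`. The step drawn here, read from left to right, is an electrocyclic ring opening of a cyclobutenone to a vinylketene.

The ring of the reactant has four carbon atoms. C8 is the carbonyl carbon, C2 carries the methyl group and a hydrogen, C1 carries the furan ring, and C6 carries a hydrogen. C6 and C1 share the ring double bond. One bond breaks: C8-C2. The drawing asks for more than that break: C8-C6 rises to a double bond, C1-C2 rises to a double bond, and C6-C1 drops to a single bond. The methyl group stands on one end of the breaking bond, and the furan ring stands on the carbon next to that end. How far does the breaking bond go, what do its neighbours do meanwhile, and which of its two ends takes up electrons?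

Start with the distance. The optimised reactant has a C8-C2 distance of 1.57 Å at the reactant end of the path, and the saddle point has a C8-C2 distance of 2.10 Å at the transition state. The bond orders are of Wiberg's kind, in the IAO basis and the charges are IAO charges, at B3LYP-D3(BJ)/def2-SVP. C8-C2 stands at 56% of its change in bond order at the transition state. The bond itself shows C8-C2 with a bond order of 0.43. Its neighbours in the ring show C8-C6 with a bond order of 1.36, C1-C2 with a bond order of 1.29 and C6-C1 with a bond order of 1.34.

Now the two ends of the breaking bond. For C2 the calculation has a charge of -0.15 e on C2 at the reactant end of the path and a charge of -0.21 e on C2 at the transition state. For C8 it has a charge of 0.37 e on C8 at the reactant end of the path and a charge of 0.38 e on C8 at the transition state.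

Where does all this place the saddle point between reactant and product? The saddle point is central, and along the path the bonds change in one stage.

How high is the climb, and where does the step end? The level here is ωB97M-V/def2-TZVP//B3LYP-D3(BJ)/def2-SVP in the gas phase and the kind of energy electronic energy with zero-point energy, save where another is named; a barrier is measured from the minimum at the reactant end of the path. The calculation gives a 25.5 kcal/mol barrier at ωB97M-V/def2-TZVP//B3LYP-D3(BJ)/def2-SVP in the gas phase, in electronic energy with zero-point energy, above the minimum at the reactant end of the path. The step ends with a reaction energy of 1.8 kcal/mol at ωB97M-V/def2-TZVP//B3LYP-D3(BJ)/def2-SVP in the gas phase, in electronic energy with zero-point energy, between the minima at the two ends of the path.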